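Student: Could you take me through this ring opening, from the reactant onward?

Tutor: Gladly, and we will take it atom by atom. Begin at the reactant end, with `C[Si](C)(C)[C:7]1=[CH:9][S:6][C:1](C)(C)[CH:2]=[CH:4]1`. Its ring has six atoms. They are S6, C1, C2, C4, C7 and C9. C1 is the saturated ring carbon and carries two methyl groups, and it is bonded to S6 and C2. C7 carries the trimethylsilyl group and is bonded to C4 and C9. C9 is bonded to S6 and bears one hydrogen. The ring has two double bonds, C2-C4 and C7-C9.

The whole change as drawn is `C[Si](C)(C)[C:7]1=[CH:9][S:6][C:1](C)(C)[CH:2]=[CH:4]1>>C[Si](C)(C)/[C:7](=[CH:4]/[CH:2]=[C:1](C)C)[CH:9]=[S:6]`. As drawn, from left to right, this step is a six-electron ring opening of a 2H-thiopyran, in which the bond from sulfur to the saturated ring carbon breaks, to an open-chain thiocarbonyl compound with a cis middle double bond. Comparing the two sides, S6-C1 breaks, S6-C9 rises to a double bond, C1-C2 rises to a double bond, C4-C7 rises to a double bond, C2-C4 drops to a single bond, and C7-C9 drops to a single bond. On the product side these atoms make an open chain in the sequence C1, C2, C4, C7, C9, S6, with S6 at one terminus and the two methyl groups on C1 at the other. The trimethylsilyl group stays on C7 on both sides.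

Everything so far comes from the drawing alone; from here on, the calculation speaks. For what comes, energies are given in electronic energy at B3LYP-D3(BJ)/def2-SVP in the gas phase, unless something else is named, and a barrier is counted from the minimum at the reactant end of the path. Likewise, by bond order is meant the Wiberg bond order in the IAO basis, by charge the IAO charge.

Now the path itself, from the reactant end to the product end. The path has a single stage. Keep your eye on S6-C1: 2% of the way along the stretch of the path in which the bonds change the electronic energy at B3LYP-D3(BJ)/def2-SVP in the gas phase lies 6.5 kcal/mol above the minimum at the reactant end of the path; S6-C1 measures 2.01 Å (bond order 0.89).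

At what point does S6-C1 reach the middle of its change? S6-C1 reaches half of its change at 53% of the stretch of the path in which the bonds change.

Where does the transition state lie? The transition state comes at 72% of that stretch.

And how far has the bond change come there? Judged by how far the bond change has come at the transition state, 76% (under 40% early, over 60% late), the transition state is late; the per cent of the stretch says where it lies on the way, which is another measure.

How high is the barrier? The climb comes out as a barrier in electronic energy above the minimum at the reactant end of the path at B3LYP-D3(BJ)/def2-SVP in the gas phase that comes to 24.9 kcal/mol. Right beside it the calculation places a barrier in electronic energy above the minimum at the reactant end of the path at ωB97M-V/def2-TZVP//B3LYP-D3(BJ)/def2-SVP in the gas phase that comes to 33.0 kcal/mol.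

Look again at S6-C1: 76% of the way along the stretch of the path in which the bonds change the electronic energy at B3LYP-D3(BJ)/def2-SVP in the gas phase lies 24.9 kcal/mol above the minimum at the reactant end of the path; S6-C1 measures 2.71 Å (bond order 0.22). The point at 76% of that stretch is not the path's end: its energy stands 4.7 kcal/mol above the minimum at the product end of the path. The step has a reaction energy in electronic energy between the minima at the two ends of the path at B3LYP-D3(BJ)/def2-SVP in the gas phase that comes to 20.2 kcal/mol.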